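Let us put both molecules on the board and read off what sits where. In `CO[CH:3]=[C:6]=O` a methoxy group sits on C3, and C3 carries one hydrogen and a double bond to C6, the carbon that holds the ketene oxygen. In `CC(F)=[C:5]=[O:8]` the neighbour of C5 carries a fluorine and a methyl group, and C5 has its double bond to O8. Each ketene brings two cumulated double bonds. The carbon-carbon one reacts in the ketene with the methoxy group, and the carbon-oxygen one reacts in the other.

As drawn, from left to right, this step is a [2+2] cycloaddition of two ketenes to a 4-alkylidene beta-lactone (the diketene type).

The drawn product `CO[C@H:3]1[C:6](=O)[O:8]/[C:5]1=C(\C)F` holds a four-membered ring. Let us list the changes atom by atom. C3-C5 forms and C6-O8 forms. C3-C6 drops to a single bond, and C5-O8 drops to a single bond. C5 keeps its double bond to the carbon bearing the fluorine, and C6 keeps its carbonyl oxygen. Two new bonds, then, and the question on the board is how they share the work.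

What would the structures alone suggest? The forecaster reasoned that the methoxy group should make C3 a good nucleophile, but it mistook the cause: that group donates toward the far carbon, C6, and C3 owes its nucleophilic character to the ketene oxygen. It expected C5 to be the electrophilic site and the fluorine next door to leave it electron-poor. The forecaster pictured C3 attacking C5 on the way to a zwitterion-like arrangement with negative charge on O8 and positive charge stabilised at C6. It thought that O8 would swing onto C6 only after C3-C5 was substantially made. The forecaster concluded that C3-C5 should change ahead of C6-O8, and it expected the path to run in two stages through one saddle. The forecaster reasoned that the methoxy group and the fluoroalkylidene group should stabilise those charges (probably wrongly for the methoxy group, which cannot conjugate with C6 once C3 is saturated), and it expected that to keep the barrier down. The forecaster pictured only the first bond partly made at the saddle, and it judged the transition state central.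

Now we walk the path from the reactant end toward the product end, and the energies need one convention: barriers are counted from the complex of the two partners; unless something else is named they are given in electronic energy, in the gas phase, at B3LYP-D3(BJ)/def2-SVP. The bonds need one as well: charges are IAO charges and bond orders are Wiberg bond orders in the IAO basis.

Our opening stop lies near the start of the stretch, and what we look at there is the pair of distances between the atoms that must join. At 2% of the stretch of the path in which the bonds change the electronic energy at B3LYP-D3(BJ)/def2-SVP in the gas phase is 4.0 kcal/mol above the complex of the two partners, with C3-C5 at 2.55 Å (bond order 0.09), C6-O8 at 2.75 Å (0.03).

Where along this stretch does the saddle point lie? The transition state comes at 30% of the stretch of the path in which the bonds change. And how high is it? The climb to that saddle comes out in the calculation as a barrier in electronic energy above the complex of the two partners at B3LYP-D3(BJ)/def2-SVP in the gas phase that comes to 8.3 kcal/mol. Beside it we write a barrier in electronic energy above the complex of the two partners at ωB97M-V/def2-TZVP//B3LYP-D3(BJ)/def2-SVP in the gas phase that comes to 9.7 kcal/mol. For the height, the blind forecast of 18.0 kcal/mol for the barrier in electronic energy above the complex of the two partners at B3LYP-D3(BJ)/def2-SVP in the gas phase was 9.7 kcal/mol too high. The place of the saddle is the next entry on the board: the blind forecast that the transition state would be central does not hold: judged by how far the bond changes have come, the transition state is early.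

Now the two new bonds themselves: do they change together, or one after the other? We mark the same landmark for each of them on the path. C3-C5 reaches half of its change at 38% of the stretch of the path in which the bonds change, and C6-O8 reaches half of its change at 62% of that stretch. At the transition state, C6-O8 is less advanced than C3-C5. As for the sequence, the blind forecast that C3-C5 would change before C6-O8 along the path holds: along the path C6-O8 lags behind C3-C5. The forecast that the path would run in two stages does not hold: the path runs in one stage.

We turn to our closing stop, near the end of the stretch, and read the same pair of distances and bond orders.

At 98% of the stretch of the path in which the bonds change the electronic energy at B3LYP-D3(BJ)/def2-SVP in the gas phase is 31.9 kcal/mol below the complex of the two partners, with C3-C5 at 1.53 Å (bond order 0.92), C6-O8 at 1.43 Å (0.92). The point at 98% of that stretch is not the path's end: its energy stands 13.5 kcal/mol above the minimum at the product end of the path. The step has a reaction energy in electronic energy between the minima at the two ends of the path at B3LYP-D3(BJ)/def2-SVP in the gas phase that comes to -45.4 kcal/mol.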